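`C/[CH:1]=[CH:3]/[CH:4]=[CH:9]/CO.C[CH:2]=[O:8]`

On the diene chain a methyl group sits on C1 and a hydroxymethyl group on C9, the two terminal carbons of the diene, while C3 and C4 between them each carry one hydrogen; on the aldehyde, C2 bears a methyl group and one hydrogen and is double-bonded to O8. The reaction as drawn is `C/[CH:1]=[CH:3]/[CH:4]=[CH:9]/CO.C[CH:2]=[O:8]>>C[C@H:1]1[CH:3]=[CH:4][C@@H:9](CO)[C@@H:2](C)[O:8]1`. The step drawn here, read from left to right, is a hetero-Diels-Alder reaction of a diene with a heterodienophile. The left side holds two molecules: an open-chain alcohol whose double bonds C1-C3 and C4-C9 are both drawn trans, and acetaldehyde. The right side holds one molecule, a six-membered ring of O8, C1, C3, C4, C9 and C2. Two bonds are new on the product side: C9-C2 forms, joining the carbon that bears the hydroxymethyl group to the aldehyde carbon, and C1-O8 forms, joining the methyl-bearing end of the diene to the oxygen. C1-C3, C4-C9 and C2-O8 each drop to a single bond, and C4-C3 rises to a double bond. C1, C9 and C2 are stereocentres in the product, each with a defined configuration as drawn. The two levels differ in how the energy is computed, not in the structures: the geometries are those of B3LYP-D3(BJ)/def2-SVP; each reaction energy is taken between the separate, relaxed molecules of the two sides; the comparison is of electronic energies in the gas phase. The reaction energy of this step is -19.3 kcal/mol at B3LYP/def2-SVP, -28.3 kcal/mol at B3LYP-D3(BJ)/def2-SVP; that is a shift of -9.0 kcal/mol. Over 648 counted steps of this class, the same change of level shifts the reaction energy by -6.7 kcal/mol in the median, by -8.3 kcal/mol to -5.1 kcal/mol in eight of ten; this step, one of those counted, lies under that span. As to a further step of the class, the reaction energy at B3LYP-D3(BJ)/def2-SVP is estimated as the one at B3LYP/def2-SVP less 6.7 kcal/mol, give or take 1.6 kcal/mol, as far as that span reaches from the median; what the margin covers is the shift's spread among the counted steps, not the error of either level. For this step the rule yields -19.3 kcal/mol less 6.7 kcal/mol, that is -26.0 kcal/mol; the value computed at B3LYP-D3(BJ)/def2-SVP is -28.3 kcal/mol, a gap of 2.3 kcal/mol, outside the margin.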